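On seeing `N/[N:5]=[N:9]/[C:3](N)=[CH2:7]` and its product `N[N:5]1[N:9]=[C:3](N)[CH2:7]1`, the forecaster thought of a thermal ring closure of a four-atom conjugated chain. The drawn structures show what that means. C7 is a terminal methylene carbon, C3 bears an amino group, and N9 and N5 continue the chain, with a second amino group on N5. The product is a ring of four atoms in which C7 is joined to N5.

The forecaster reasoned that the two chain ends would have to rotate so that their end orbitals could overlap across the gap. It reasoned that the closed ring would be costly to build and that the open chain's conjugation would be given up. The forecaster also argued that turning N5 toward C7 would disturb the delocalisation of its lone pair into the chain, but that premise is mistaken: N5's own lone pair, unlike that of its amino group, lies outside the chain's π system. The two amino groups were expected to ease the closure somewhat, though the forecaster judged that they would not remove the basic cost. The barrier should therefore lie in the range that the forecaster associated with closures to rings of this size, lowered a little by the amino groups. The forecaster expected the closure to cost energy overall, and it inferred that the transition state would be late. The forming bond should then stand only a little beyond an ordinary single bond of its kind.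

The geometry comes before the energies. In the calculation, the reacting atoms C7, C3, N9 and N5 form a ring of four atoms at the saddle point, and the path has a single stage. The stationary point carries a single imaginary frequency of 499i cm-1. The optimised saddle point has C7-N5 at 1.97 Å at the transition state, to be set beside C7-N5 at 1.49 Å at the product end of the path. On this distance, the blind forecast of 2.05 Å for C7-N5 at the transition state came out 0.08 Å too long, which counts as a hit. The forming bond is, however, longer than the qualitative guess of "only a little beyond an ordinary single bond" would suggest.

How far have the bonds come at that geometry? A convention is needed here: the bond orders are of Wiberg's kind, in the IAO basis and the charges are IAO charges, at B3LYP-D3(BJ)/def2-SVP. The new contact shows a bond order of 0.63 for C7-N5 at the transition state, and by the same count C7-N5 has made 61% of its change in bond order. Around the ring, the calculation finds a bond order of 1.19 for C3-C7, a bond order of 1.51 for C3-N9 and a bond order of 1.17 for N9-N5. The charges on the two ends can be followed along the path. The methylene end carries -0.42 e on C7 at the reactant end of the path and -0.31 e on C7 at the transition state. Its partner carries -0.01 e on N5 at the reactant end of the path and -0.04 e on N5 at the transition state. As to where the saddle point lies along the path, the blind forecast that the transition state would be late holds: the saddle point is late.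

The energies remain, and their convention is stated once: what follows is electronic energy at ωB97M-V/def2-TZVP on geometries from B3LYP-D3(BJ)/def2-SVP in the gas phase wherever nothing else is named, with each barrier counted from the minimum at the reactant end of the path. Between the open chain and the ring, the computed path has a reaction energy in electronic energy between the minima at the two ends of the path at ωB97M-V/def2-TZVP//B3LYP-D3(BJ)/def2-SVP in the gas phase that comes to 12.7 kcal/mol. The height of the saddle point was evaluated with three functionals on one set of geometries. One of them yields a barrier in electronic energy above the minimum at the reactant end of the path at B3LYP-D3(BJ)/def2-SVP in the gas phase that comes to 36.9 kcal/mol. A second yields a barrier in electronic energy above the minimum at the reactant end of the path at M06-2X/def2-TZVP//B3LYP-D3(BJ)/def2-SVP in the gas phase that comes to 37.9 kcal/mol. The third yields a barrier in electronic energy above the minimum at the reactant end of the path at ωB97M-V/def2-TZVP//B3LYP-D3(BJ)/def2-SVP in the gas phase that comes to 36.7 kcal/mol. For this quantity, the blind forecast of 38.0 kcal/mol for the barrier in electronic energy above the minimum at the reactant end of the path at ωB97M-V/def2-TZVP//B3LYP-D3(BJ)/def2-SVP in the gas phase came out 1.3 kcal/mol too high, which counts as a hit.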